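Exam question: follow the bonds along the path of the step `CC[N-:3]/[N+:9](C)=[N:2]/C.O=[N+]([O-])[CH:5]=[CH2:7]>>CC[N:3]1[N:9](C)[N:2](C)[C@H:5]([N+](=O)[O-])[CH2:7]1`, from the reactant end to the product end.

The ring in which the bonds change has five atoms: N3, N9 and N2 come from the azimine `CC[N-:3]/[N+:9](C)=[N:2]/C`, and C5 and C7 come from the alkene `[CH2:7]=[CH:5][N+](=O)[O-]`. In the azimine, N3 carries the ethyl group and a formal negative charge, N9 carries a methyl group and a formal positive charge, and N2 carries a methyl group and is joined to N9 by a double bond. In the alkene, C5 carries the nitro group and C7 is the methylene end, and the two are joined by a double bond. Two bonds must form, N2-C5 and N3-C7, and these two close the ring. N2-N9 drops to a single bond, and C5-C7 drops to a single bond. The drawn product `CC[N:3]1[CH2:7][C@@H:5]([N+](=O)[O-])[N:2](C)[N:9]1C` has a ring of three nitrogens and two carbons, with the ethyl group on N3, methyl groups on N9 and N2, and the nitro group on C5, which is drawn as a stereocentre. The formal charges on N3 and N9 are gone in that ring. The step drawn here, read from left to right, is a 1,3-dipolar cycloaddition of an azimine to an alkene. The transition state has the exo shape, with the nitro group as the reference group.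

Throughout, energies are given in electronic energy at B3LYP-D3(BJ)/def2-SVP in the gas phase and a barrier is counted from the complex of the two partners, unless something else is named. In what comes now, by bond order is meant the Wiberg bond order in the IAO basis.

Where does the transition state lie? The transition state lies at 46% of the stretch of the path in which the bonds change. Look to the two new bonds, N2-C5 and N3-C7: at 46% of the stretch of the path in which the bonds change, the electronic energy at B3LYP-D3(BJ)/def2-SVP in the gas phase is 11.3 kcal/mol above the complex of the two partners, with N2-C5 at 2.22 Å (bond order 0.32), N3-C7 at 2.00 Å (0.49). For this step the calculation gives an 11.3 kcal/mol barrier above the complex of the two partners, in electronic energy at B3LYP-D3(BJ)/def2-SVP in the gas phase. Beside it stands a 13.9 kcal/mol barrier above the complex of the two partners, in electronic energy at ωB97M-V/def2-TZVP//B3LYP-D3(BJ)/def2-SVP in the gas phase.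

Which of the two new bonds has come further at that saddle point? N3-C7 is further along than N2-C5 at the transition state. And how far have the two come, taken as a pair? The two forming bonds have made 39% of their change in bond order at the transition state, on average: by that measure (under 40% early, over 60% late) it is early; where it lies on the way, in per cent of the stretch, is another measure.

Do the two new bonds change together or one after the other? Along the path N2-C5 lags behind N3-C7. Where along the stretch does each new bond pass the midpoint of its change? N3-C7 has made half of its change by 48% of the stretch of the path in which the bonds change, and N2-C5 has made half of its change by 65% of that stretch. The path has a single stage.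

Turn then to N2-C5 and N3-C7 once more: at 99% of the stretch of the path in which the bonds change, the electronic energy at B3LYP-D3(BJ)/def2-SVP in the gas phase is 20.4 kcal/mol below the complex of the two partners, with N2-C5 at 1.56 Å (bond order 0.95), N3-C7 at 1.50 Å (0.97). At 99% of that stretch the path is not yet at its end: the energy there lies 6.2 kcal/mol above the minimum at the product end of the path. The step as a whole has a reaction energy of -26.6 kcal/mol between the minima at the two ends of the path, in electronic energy at B3LYP-D3(BJ)/def2-SVP in the gas phase.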